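Let's begin with the groups, so look at the step as drawn: `Br[c:7]1[cH:4][cH:5]o[cH:8]1.O=[N+]([O-])/[CH:2]=[CH:1]/C1CC1>>O=[N+]([O-])[C@H:2]1[C@@H:5]2O[C@@H:8]([C:7](Br)=[CH:4]2)[C@@H:1]1C1CC1`. On the open-chain partner, C2 carries the nitro group and C1 carries the cyclopropyl ring, and a double bond joins these two carbons. What about the five-membered ring? Its oxygen stands between C5 and C8, and each of those carbons carries a hydrogen. The bromine sits on C7, right next to C8, while C4, with its hydrogen, is the neighbour of C5.

Now, which bonds must form? You can read them off the product: C5-C2 forms and C8-C1 forms, and the oxygen now bridges C5 and C8. C2-C1 drops to a single bond, C5-C4 drops to a single bond and C7-C8 drops to a single bond, and C4-C7 rises to a double bond. The step drawn here, read from left to right, is a Diels-Alder reaction.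

The saddle point and the minima on both sides were optimised at B3LYP-D3(BJ)/def2-SVP, and every other level you will meet is a single point on those geometries. At the saddle point the reacting atoms form a ring of six atoms, and the transition state is endo. So what is open? How high is the barrier at the level of the geometry, and what do the other levels give for this same saddle point?

Unless something else is named, barriers are counted from the separated molecules and given in electronic energy, in the gas phase, at B3LYP-D3(BJ)/def2-SVP. For the climb to the saddle point, the calculation gives a 13.8 kcal/mol barrier above the separated molecules, in electronic energy at B3LYP-D3(BJ)/def2-SVP in the gas phase. Take the first single point, and you have a 14.0 kcal/mol barrier above the separated molecules, in electronic energy at M06-2X/6-31G(d)//B3LYP-D3(BJ)/def2-SVP in the gas phase. The second single point brings a 10.2 kcal/mol barrier above the separated molecules, in electronic energy at PBE0-D3(BJ)/def2-SVP//B3LYP-D3(BJ)/def2-SVP in the gas phase. The third one comes out as a 19.9 kcal/mol barrier above the separated molecules, in electronic energy at ωB97X-D/def2-TZVP//B3LYP-D3(BJ)/def2-SVP in the gas phase.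

And what about the far end of the path? Here you start from a -11.7 kcal/mol reaction energy between the separate, relaxed molecules of the two sides, in electronic energy at B3LYP-D3(BJ)/def2-SVP in the gas phase. Next in the same order stands a -17.6 kcal/mol reaction energy between the separate, relaxed molecules of the two sides, in electronic energy at M06-2X/6-31G(d)//B3LYP-D3(BJ)/def2-SVP in the gas phase. Then you meet a -20.6 kcal/mol reaction energy between the separate, relaxed molecules of the two sides, in electronic energy at PBE0-D3(BJ)/def2-SVP//B3LYP-D3(BJ)/def2-SVP in the gas phase. The third single point gives a -12.8 kcal/mol reaction energy between the separate, relaxed molecules of the two sides, in electronic energy at ωB97X-D/def2-TZVP//B3LYP-D3(BJ)/def2-SVP in the gas phase.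

How far does each barrier stand from the one at the level of the geometry? Keep the same order of levels. Going from B3LYP-D3(BJ)/def2-SVP to M06-2X/6-31G(d)//B3LYP-D3(BJ)/def2-SVP, in electronic energy in the gas phase, moves the barrier, counted from the separated molecules, by 0.2 kcal/mol: the two values count as about the same. Then, going from B3LYP-D3(BJ)/def2-SVP to PBE0-D3(BJ)/def2-SVP//B3LYP-D3(BJ)/def2-SVP, in electronic energy in the gas phase, lowers the barrier, counted from the separated molecules, by 3.6 kcal/mol. Finally, going from B3LYP-D3(BJ)/def2-SVP to ωB97X-D/def2-TZVP//B3LYP-D3(BJ)/def2-SVP, in electronic energy in the gas phase, raises the barrier, counted from the separated molecules, by 6.1 kcal/mol.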